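How high is the barrier when this pyrazole carbon goes onto rhodium? The step reads: `[Rh+2:5]<-1<-2<-3<-4([O:3]C(C)=[O:4])(<-[c]5(C)[c-]1(C)[c]2([c]3(C)[c]45C)C)<-[n:1]1c(-c2n(C(C)C)nc[cH:6]2)c(ccc1)COc1c(cc(OC)nc1)C=O>>[Rh+2:5]<-1<-2<-3<-4<-5(<-[c]6(C)[c]1([c]4([c-]2([c]36C)C)C)C)([c:6]1c(n(C(C)C)nc1)-c1[n:1]5cccc1COc1cnc(OC)cc1C=O)<-[O:3]=C([OH:4])C`

What happens here is a metalation of an aromatic carbon by rhodium, with the proton passed to a bound carboxylate. In the drawing Rh5-C6 and H6-O4 form while C6-H6 breaks. The origin of the energies and geometries is OrbMol v2, a neural network potential. In the starting complex Rh5 carries pentamethylcyclopentadienyl and acetate. The pyridine nitrogen N1 also sits on the metal, and the pyrazole ring carrying C6 hangs off that pyridine, with an isopropyl group on a ring nitrogen. Beside the pyrazole, the pyridine carries an ether arm that ends in another pyridine with a methoxy and an aldehyde group. At the start C6 is within reach of Rh5, a contact that is not drawn. Opening the carboxylate chelate comes before this step and is not in the barrier.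

A forecaster, given a note on the starting form, the drawing and the kind of step and no number, judged the start to be well advanced along the path. It reasoned that opening the acetate and bringing the arene to the metal were already paid for, leaving only the proton shift and a modest climb. It took the cationic, electron-poor metal to acidify the bond to H6, with the free oxygen O4 well placed to take that proton. It weighed the electron-rich methylated ring as making the metal a little less eager while helping the forming bond to carbon, and it set the isopropyl group and the ether arm aside as lying away from the changing bonds. For the end it pictured a strong bond from Rh5 to C6 in a new metal ring, with acetic acid held through O3, and it called the step mildly downhill. At the transition state it pictured the bond from Rh5 to C6 as almost made and the proton roughly midway between C6 and O4.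

OrbMol v2 was fitted to ωB97M-V/def2-TZVPD, and a small network taught at that level on like steps corrected the electronic energies. The system is a cation with one charge, taken without a counterion. Zero-point energy is not part of the electronic energies, and a hydrogen moves in this step. Barriers count from the first minimum, in gas-phase electronic energy. The calculation gives a 12.8 kcal/mol barrier. A single starting conformer stands behind the barrier. On the barrier the forecaster named 10.0 kcal/mol, which is 2.8 kcal/mol too low. Counted from the start, the final form is 4.5 kcal/mol higher. The forecast of -5.0 kcal/mol for the end minus the start turned out 9.5 kcal/mol too low. The end form then faces a return barrier of 8.3 kcal/mol.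

Now the atoms themselves. Rh5-C6 goes from 2.46 Å before the step to 2.20 Å at the transition state and to 2.04 Å after the step. The guess for Rh5-C6 in the transition state, 2.18 Å, proved 0.02 Å too short. C6-H6 moves from 1.08 Å before the step to 1.38 Å at the transition state. On C6-H6 at the transition state the forecaster said 1.36 Å, which is 0.02 Å too short. At the saddle point H6-O4 is 1.25 Å, after the step 0.99 Å. The angle C6-H6-O4 measures 174° at the saddle. Before the step Rh5-O3 is 2.06 Å, at the transition state 2.11 Å, after the step 2.16 Å. Rh5-N1 runs from 2.14 Å before the step to 2.13 Å in the transition state and to 2.12 Å after the step. At the saddle point the angle O3-Rh5-C6 comes to 95°. The angle N1-Rh5-C6 goes from 80° at the saddle to 78° after the step.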